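The forecaster had in front of it only the two drawn structures, the list of bonds that change, and the question; it had no energy and no geometry from any calculation. The starting material is `C[C:3]12[N:1]=[CH:9][C:5]1(O)[CH:7]=[N:4]2`, the product `C[c:3]1[n:1][cH:9][c:5](O)[cH:7][n:4]1`. Anyone can read the essentials off the drawing. C3 carries a methyl group and C5 a hydroxyl group, and these two carbons are joined directly to each other. On either side of that shared bond sits a four-membered ring, each holding one carbon-nitrogen double bond. In the product the link is gone: C5-C3 breaks, and what is left is a single six-membered ring with the two nitrogens flanking C3.

The forecaster reasoned that cutting the central bond would release a great deal of energy. It argued that the opening must go in a sense that the ring fusion enforces and the orbitals disfavour, and that this should keep the barrier from being small. It thought that the two nitrogens would make the transition state easier to reach than in an all-carbon frame. The hydroxyl group on C5 was expected to help as well, and the methyl group on C3 was expected to help weakly. From the energy release the forecaster inferred that the transition state should look like the starting material. The central bond was expected to be only partly stretched there.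

Now to what the calculation gives, beginning with geometry. It finds C5-C3 measuring 1.57 Å at the reactant end of the path and C5-C3 measuring 1.89 Å at the transition state. As to the course of the reaction, the path has a single stage. For the electronic side a definition is needed: by bond order is meant the Wiberg bond order in the IAO basis, by charge the IAO charge, at B3LYP-D3(BJ)/def2-SVP. The calculation gives a C5-C3 bond order of 0.49 at the transition state, and C5-C3 stands at 50% of its change in bond order. The two carbon-nitrogen double bonds show a C9-N1 bond order of 1.74 and a C7-N4 bond order of 1.73. The bridgehead carbons carry 0.13 e on C5 at the reactant end of the path and 0.23 e on C3. At the saddle point the calculation puts 0.04 e on C5 at the transition state and 0.34 e on C3.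

The next question is how high the hill is. The convention comes ahead of the energies: the level is ωB97M-V/def2-TZVP//B3LYP-D3(BJ)/def2-SVP in the gas phase and the energies are given in electronic energy, unless something else is named; a barrier is counted from the minimum at the reactant end of the path. According to the calculation, the same saddle point gives a barrier in electronic energy above the minimum at the reactant end of the path in the gas phase of 10.9 kcal/mol at B3LYP-D3(BJ)/def2-SVP, 12.6 kcal/mol at M06-2X/def2-TZVP and 13.9 kcal/mol at ωB97M-V/def2-TZVP. For the step as a whole the calculation gives a reaction energy of -70.8 kcal/mol in electronic energy between the minima at the two ends of the path at ωB97M-V/def2-TZVP//B3LYP-D3(BJ)/def2-SVP in the gas phase.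

That leaves the three guesses, taken one at a time. On the height of the hill, the blind forecast of 22.0 kcal/mol for the barrier in electronic energy above the minimum at the reactant end of the path at ωB97M-V/def2-TZVP//B3LYP-D3(BJ)/def2-SVP in the gas phase came out 8.1 kcal/mol too high. On the stretch of the central bond, the blind forecast of 2.05 Å for C5-C3 at the transition state came out 0.16 Å too long. On where the saddle point lies along the way, the blind forecast that the transition state would be early does not hold: this is a central transition state.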